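The forecaster could see the structures and which bonds change. It could see no number of the calculation. What do the structures offer?

The reaction as drawn is `O=C(c1[c:1](OC)[cH:8][c:5](OC)c2c1oc(c2C)C=O)N.F[C:7](F)F>>O=C(C1=[C:1](OC)[C@@H:8]([C:5](OC)c2c1oc(C=O)c2C)[C:7](F)(F)F)N`. C7 is the carbon of the trifluoromethyl radical, and C8 is the one carbon of the six-membered ring that bears hydrogen. C1 and C5 flank C8, and each carries a methoxy group. C8-C7 is the one bond drawn as forming, and in the product C8 bears both hydrogen and the trifluoromethyl group.

The change drawn is an attack of a small carbon radical at a ring carbon of a six-membered aromatic ring.

What could be reasoned from that alone? The forecaster reasoned that the radical is strongly electrophilic. It reasoned that C8 is the most electron-rich position on the ring, ortho to both methoxy donors. The forecaster expected partial charge transfer from the ring to the radical to give polar stabilisation at the transition state. It expected the methoxy oxygens to stabilise the new radical through spin density on C1 and C5. The forecaster assumed that addition to plain benzene has a small barrier and that this richer ring should lower it further. It also expected weak attraction to offset part of the distortion cost. The forecaster reasoned that a strong carbon-carbon bond forms and that the step should be clearly exothermic. It concluded that the transition state should be early. Such a transition state should have a long forming bond, well beyond the final length.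

Two things have to be known to test this: the height of the barrier and the length of the forming bond.

Here, the zero is the isolated molecules, in gas-phase electronic energy. The neural network potential OrbMol v2 gave both geometries and energies.

Does the step release energy at all? The calculation finds a reaction energy that comes to -17.7 kcal/mol between the separated, relaxed molecules of the two sides.

And how high is the climb? The addition faces a 2.5 kcal/mol barrier. The blind forecast of 2.0 kcal/mol for the barrier turned out 0.5 kcal/mol too low. The barrier rests on one starting conformer.

What do the two ring bonds at C8 look like? The optimised structures have C8-C5 at 1.38 Å at the path's reactant end, C8-C5 at 1.42 Å at the saddle point and C8-C5 at 1.50 Å at the path's end. For the other ring bond they have C1-C8 of length 1.41 Å at the path's start, C1-C8 at 1.45 Å at the transition state and C1-C8 at 1.52 Å at the path's end.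

What remains is the new bond itself. Its two lengths are C8-C7 at 1.54 Å at the product end of the path and C8-C7 at 2.11 Å at the saddle. The forecast of 2.35 Å for C8-C7 ended up 0.24 Å too long. The potential stands in for ωB97M-V with def2-TZVPD. To agree with DFT on like steps, the energy of the separated reactants was raised by four tenths of a kcal/mol.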